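Which of the two ring closures open to `CC(=O)[CH:2]=[N+:1]=[N-:9]` and `Clc1ccccc1C[C:8]#[CH:5]` has the lower barrier, and how do the two transition states compare?

Both paths start from this same pair of molecules. In the former, C2 carries the acetyl group and is joined to N1, and N1 to the terminal N9. In the latter, C8 carries the methylene group with the chlorophenyl ring, C5 carries a hydrogen, and the two are joined by a triple bond. The ends of the chain, C2 and N9, each have to bond to one carbon of C5-C8, and the paths differ in which carbon goes where. On the substituted carbon at nitrogen path, `CC(=O)[CH:2]=[N+:1]=[N-:9].Clc1ccccc1C[C:8]#[CH:5]>>CC(=O)[C@H:2]1[N:1]=[N:9][C:8](Cc2ccccc2Cl)=[CH:5]1`, C2-C5 and N9-C8 form, leaving C8 bonded to nitrogen. On the substituted carbon at carbon path, `CC(=O)[CH:2]=[N+:1]=[N-:9].Clc1ccccc1C[C:8]#[CH:5]>>CC(=O)[C@@H:2]1[N:1]=[N:9][CH:5]=[C:8]1Cc1ccccc1Cl`, C2-C8 and N9-C5 form, leaving C8 bonded to C2 and C5 to nitrogen. Each product holds a five-membered ring of C2, N1, N9, C5 and C8, and in each C2-N1 drops to a single bond and C5-C8 to a double bond. In both products the acetyl group stays on C2 and the methylene group stays on C8. How far have the new bonds come at each saddle point, and how high is each barrier?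

Throughout, the bond orders are of Wiberg's kind, in the IAO basis, at B3LYP-D3(BJ)/def2-SVP. At both saddle points the reacting atoms form a ring of five atoms, and the carbonyl group on C2 is s-trans. The closure that joins C8 to N9 shows 2.22 Å for C2-C5 and 2.27 Å for N9-C8 at the transition state of the substituted carbon at nitrogen path. C2-C5 stands at 30% of its change in bond order, and N9-C8 stands at 25% of its change in bond order. The closure that joins C8 to C2 shows 2.30 Å for C2-C8 and 2.17 Å for N9-C5 at the transition state of the substituted carbon at carbon path. C2-C8 stands at 28% of its change in bond order, and N9-C5 stands at 29% of its change in bond order.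

Turning to energies, unless something else is named, an energy here is an electronic energy at ωB97M-V/def2-TZVP on geometries from B3LYP-D3(BJ)/def2-SVP in the gas phase and a barrier is counted from the separated molecules. How high are the two barriers? The barrier in electronic energy above the separated molecules at ωB97M-V/def2-TZVP//B3LYP-D3(BJ)/def2-SVP in the gas phase on the substituted carbon at carbon path, 18.3 kcal/mol, and that on the substituted carbon at nitrogen path, 18.3 kcal/mol, are about the same. Expressed as a gap, the barrier in electronic energy above the separated molecules at ωB97M-V/def2-TZVP//B3LYP-D3(BJ)/def2-SVP in the gas phase of the substituted carbon at nitrogen path and that of the substituted carbon at carbon path lie 0.0 kcal/mol apart, which counts as about the same. For the choice between the two closures, the substituted carbon at nitrogen path and the substituted carbon at carbon path lie too close to name a winner.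

What of the two products? The reaction energy in electronic energy between the separate, relaxed molecules of the two sides at ωB97M-V/def2-TZVP//B3LYP-D3(BJ)/def2-SVP in the gas phase on the substituted carbon at carbon path, -50.9 kcal/mol, and that on the substituted carbon at nitrogen path, -51.0 kcal/mol, are about the same. Where on their paths do the two saddle points stand? The transition state is early in both paths. Do the two new bonds of the closure at C2 and C8 stand level with each other? At the transition state of the substituted carbon at carbon path, N9-C5 and C2-C8 are about equally far along. A second pair of barriers stands beside these, and the barrier in electronic energy above the separated molecules at B3LYP-D3(BJ)/def2-SVP in the gas phase on the substituted carbon at nitrogen path, 14.0 kcal/mol, is higher than that on the substituted carbon at carbon path, 12.9 kcal/mol.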